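Two ethyl groups sit on the reacting carbon, and the two reacting oxygens carry no other group: `CC[C:2](CC)=[O+:4][O-:8]>>CC[C:2]1(CC)[O:4][O:8]1`. The step drawn here, read from left to right, is a closure of a carbonyl oxide to a dioxirane. Reading this as a synthetic chemist, I start on the left side. It is one open-chain molecule with five carbons in a row, and C2 is the middle one. C2 carries a double bond to O4, and O4 carries a single bond to the end oxygen, O8. The drawing puts a formal plus charge on O4 and a formal minus charge on O8. The right side is also one molecule, with no formal charge on any atom. It holds a three-membered ring of one carbon and two oxygens. The new bond on the product side is C2-O8, which forms between the carbon and the end oxygen. C2-O4 drops to a single bond. No bond between two atoms is gone, and the two formal charges are gone from the drawing. A reaction energy here is the product side's energy less the reactant side's, taken between the reactant and the product, each at its lowest located minimum; energies, geometries and harmonic frequencies alike come from B3LYP-D3(BJ)/def2-SVP, gas phase; in this class one molecule becomes another; each species counts as an ideal gas at 1 atm, 298.15 K; what is called the entropy term is minus the temperature times the change of entropy: plus where entropy is lost, minus where it is gained. The electronic reaction energy of this step, -19.1 kcal/mol, becomes -18.6 kcal/mol in free energy: the correction amounts to +0.5 kcal/mol. This correction is made of +0.6 kcal/mol in zero-point energy and thermal enthalpy and -0.1 kcal/mol in the entropy term. Over all 17,607 computed steps in which one molecule becomes another, whatever their class, none larger than 26 non-hydrogen atoms, the corrections have +0.1 kcal/mol as their median, and four in five of them lie from -1.6 kcal/mol to +3.1 kcal/mol; for any such step of a class not counted here the rule by the count of molecules lets the electronic reaction energy stand as the estimate; margin 3.0 kcal/mol. Among 32 counted steps of this class the median correction is +1.1 kcal/mol; +0.3 kcal/mol to +1.6 kcal/mol holds four in five; the step told here stands inside that range. With the class known, add 1.1 kcal/mol to a further step's electronic reaction energy to get the one in free energy, with a margin of 0.8 kcal/mol, and at least four in five of the counted corrections lie that near the median; both margins are on the correction between the two kinds of energy, neither on the level's own error; this class's margin exceeds half of its median correction (0.8 kcal/mol against 1.1 kcal/mol): four in five counted steps are corrected the same way, by anything from +0.3 kcal/mol to +1.6 kcal/mol, so the class's rule gives the sign rather than the amount. This step by the count of molecules: -19.1 kcal/mol unchanged, against -18.6 kcal/mol from the calculation, a gap of 0.5 kcal/mol, inside the count's margin of 3.0 kcal/mol. By the class's median, -19.1 kcal/mol plus 1.1 kcal/mol, the estimate for this step is -18.0 kcal/mol: a gap of 0.6 kcal/mol to the computed -18.6 kcal/mol, inside the class's margin of 0.8 kcal/mol; here the rule by the count of molecules comes nearer.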